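`CC(C)(C)CC[S@@H+:8][Si-:2](C)C>>CC(C)(C)CC[S:8][SiH:2](C)C`

`C[Si-:2](C)[S@@H+:8]CCc1cc(F)cc(F)c1>>C[SiH:2](C)[S:8]CCc1cc(F)cc(F)c1`

The two reactions shown share their class: either one, taken from left to right as drawn, is a shift of a hydrogen from sulfur to silicon in the Lewis adduct of a silylene with a single thiol molecule, the second half of the insertion into the S-H bond, computed in the gas phase.

In both reactions the same three atoms carry the change: silicon Si2, sulfur S8 and hydrogen H8. On the left-hand side of each stands one molecule, the adduct, in which S8 is bonded to Si2, to H8 and to a carbon chain; S8 bears a formal positive charge and Si2, which also holds two methyl groups, a formal negative charge. The right-hand side of each also holds one molecule, drawn with no formal charges. It has a bond that the left-hand side lacks, Si2-H8, and the S8-H8 bond is gone; S8 now has two bonds, to Si2 and to the carbon chain. The one group that is changed ends that chain: the tert-butyl member has a tert-butyl group where the 3,5-difluorophenyl member has a 3,5-difluorophenyl group. On both sides of each reaction the group is neither on nor next to an atom whose bonds change: two methylene carbons separate it from S8, and S8 stands between it and Si2.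

For both members the reaction energy is taken between the reactant and the product, each at its lowest located minimum, right-hand side less left-hand side; reactants and products keep the structures optimised at B3LYP-D3(BJ)/def2-SVP, where their harmonic frequencies are computed as well; neither the level nor the medium changes: each number is a reaction energy at B3LYP-D3(BJ)/def2-SVP in the gas phase; lower means further towards the negative; at 1.0 kcal/mol or less apart, two reaction energies are too close to call; the conditions behind a free energy are an ideal gas at 1 atm for each molecule, and 298.15 K.

The tert-butyl member's reaction energy in electronic energy amounts to -51.9 kcal/mol, the 3,5-difluorophenyl member's to -54.7 kcal/mol, so that the 3,5-difluorophenyl member lies 2.8 kcal/mol lower.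

In free energy the reaction energy of the tert-butyl member is -50.6 kcal/mol and that of the 3,5-difluorophenyl member -52.0 kcal/mol: the 3,5-difluorophenyl member is lower in reaction energy by 1.4 kcal/mol.

The difference, the 3,5-difluorophenyl member's reaction energy less the tert-butyl member's, is itself a reaction energy: that of a formal exchange, the 3,5-difluorophenyl member's reaction run forwards and the tert-butyl member's run backwards.

From electronic energy to free energy, +1.3 kcal/mol is the shift of the tert-butyl member's reaction energy and +2.7 kcal/mol that of the 3,5-difluorophenyl member's; with its sign, the difference is -2.8 kcal/mol before and -1.4 kcal/mol after the change, 1.4 kcal/mol apart.

For 123 counted pairs from 117 reactions of the class, by size, reaction energies shift by 1.2 kcal/mol in the median and differences change by 0.6 kcal/mol; eight in ten differences change by no more than 1.3 kcal/mol; 60 pairs can be ranked in electronic energy, and in free energy the ranking is unchanged in 30, reversed in none and lost, as too close, in 30; this pair is one of the pairs counted for the class.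

If a further pair from the class is to be judged, carry the difference in electronic energy over unchanged; eight times out of ten the difference in free energy lies within 1.3 kcal/mol of that; of the 60 ranked pairs the ranking survives in 30; for a single reaction energy the median shift is 1.2 kcal/mol: at least twice a difference's 0.6 kcal/mol; the counts compare one setting with the other and give no verdict on the harmonic treatment.

In this pair the difference changes by 1.4 kcal/mol, outside the rule's 1.3 kcal/mol; the ranking is the same both times: the 3,5-difluorophenyl member lies lower in electronic energy and in free energy.

How often such an estimate holds was counted on some computed cases of the class; for further cases it may hold less often.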